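Bonds to make and break in `CC(=O)[C:11]1=[CH:8][C@:6]2(c3ccccc3)[CH:9]=[CH:7][C@H:5]1[C:10](=O)[O:2]2>>O=[C:10]=[O:2].CC(=O)[c:11]1[cH:5][cH:7][cH:9][c:6](-c2ccccc2)[cH:8]1`: C5-C10 and C6-O2 break, and no pair of atoms that starts unbonded ends up bonded.

The step drawn here, read from left to right, is a retro-Diels-Alder loss of carbon dioxide from the bicyclic adduct of a 2-pyrone and an alkyne.

Study note on the reactant, read off the labels: a six-membered carbocycle runs C5, C11, C8, C6, C9, C7 and back to C5. It holds two drawn double bonds, C11-C8 and C7-C9. C5 and C6 are the bridgeheads, and the third bridge between them is the lactone unit: C5 is bonded to the carbonyl carbon C10, C10 to the oxygen O2, and O2 to C6. So the bicycle has three two-atom bridges: C11 and C8, C7 and C9, C10 and O2.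

Now what each reacting atom bears. C5 has one hydrogen beside its three ring bonds. C6 has the phenyl group and no hydrogen. C11 has the acetyl group, and C8, C7 and C9 have one hydrogen each. C10 has its carbonyl oxygen.

Breaking C5-C10 and C6-O2 frees C10 with its two oxygens as carbon dioxide, and O2-C10 rises to a double bond. The same six carbons stay in the carbocycle, which becomes a benzene ring: C5-C7, C5-C11, C9-C6 and C6-C8 gain double-bond character, and C7-C9 and C11-C8, drawn double in the reactant, end as ring bonds of the same benzene ring. The organic product carries the acetyl group on C11 and the phenyl group on C6, with C8 between them, and C5 keeps its hydrogen.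

Counted from the reactant at its lowest located minimum; in this class one molecule passes through the saddle point; all at B3LYP-D3(BJ)/def2-SVP, geometries and harmonic frequencies too, as an ideal gas at 298.15 K and 1 atm.

The Gibbs free energy of activation is the electronic barrier plus the changes in zero-point energy and thermal enthalpy, plus the entropy term, which is minus the temperature times the change in entropy.

A correction of -1.1 kcal/mol leads from 12.1 kcal/mol in electronic energy to 11.0 kcal/mol in free energy.

Four in five of 163 counted reactions of the class show a correction from -2.2 kcal/mol to -1.5 kcal/mol, median -1.9 kcal/mol; here it lies over that range.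

Among these reactions a correction of -1.9 kcal/mol brought the electronic barrier to the one in free energy, within a margin of 0.4 kcal/mol, in at least four cases in five.

Here: 12.1 kcal/mol less 1.9 kcal/mol leaves 10.2 kcal/mol, against 11.0 kcal/mol computed: 0.8 kcal/mol apart, outside the margin.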